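Which bonds change, and between which labelled atoms, when a nitro-substituted diene and a dicyano alkyne become one ring? The ring of atoms in which the bonds change is made of the four chain carbons of `O=[N+]([O-])/[CH:3]=[CH:9]/[CH:4]=[CH2:7]` and the two alkyne carbons of `N#C[C:1]#[C:6]C#N`, and it stands closed in `N#C[C:1]1=[C:6](C#N)[C@H:3]([N+](=O)[O-])[CH:9]=[CH:4][CH2:7]1`. The step drawn here, read from left to right, is a Diels-Alder reaction with an alkyne as the dienophile. The diene is an open chain of four carbons, running C3, C9, C4, C7, with one double bond between C3 and C9 and another between C4 and C7. The alkyne has its triple bond between C1 and C6. The product is a ring of six carbons with two double bonds. Two new bonds close that ring: C7-C1 forms at the methylene end of the diene, and C3-C6 forms at the end that bears the nitro group. No bond between the drawn atoms is lost outright. Within the old chain, C9-C3 drops to a single bond, C7-C4 drops to a single bond, and C4-C9 rises to a double bond. C1-C6 goes from a triple bond to a double bond. The two ends of the diene differ as drawn: C3 carries the nitro group and one hydrogen, and C7 carries two hydrogens. The two ends of the alkyne are alike, with one cyano group each on C1 and C6. In the product C3 is a stereocentre, drawn in one configuration. The class is one in which two molecules become one; for both reaction energies the reactant side's energy is taken off the product side's: a difference between the separate, relaxed molecules of the two sides; everything here is at B3LYP-D3(BJ)/def2-SVP in the gas phase, the geometries and harmonic frequencies too. The electronic reaction energy of this step, -61.6 kcal/mol, becomes -57.5 kcal/mol with zero-point energy: the correction amounts to +4.1 kcal/mol. Zero-point energy is what vibrations hold even at absolute zero; one molecule made from two has more vibrations than the two had together. Over all 22,029 computed steps in which two molecules become one, whatever their class, none larger than 28 non-hydrogen atoms, the median of the corrections is +4.5 kcal/mol and four in five fall between +3.4 kcal/mol and +5.6 kcal/mol; a step of an unknown class can go by this: add 4.5 kcal/mol to its electronic reaction energy, give or take 1.1 kcal/mol. That margin comes from the classes counted, most of them cycloadditions, and holds less often outside them. Set apart as this class, 121 counted steps show a median correction of +4.5 kcal/mol, with +3.7 kcal/mol to +5.2 kcal/mol for four in five; this step lies inside that range. The class's rule gives a further step's reaction energy with zero-point energy as its electronic reaction energy plus 4.5 kcal/mol, give or take 0.8 kcal/mol, that range's farthest reach from its median; neither margin says how accurate a reaction energy is at this level: each measures the spread of the correction. This step by the coarser rule: -57.1 kcal/mol, against -57.5 kcal/mol from the calculation, a gap of 0.4 kcal/mol, inside that rule's margin of 1.1 kcal/mol. The class's rule, worked likewise: -61.6 kcal/mol plus 4.5 kcal/mol gives -57.1 kcal/mol, 0.4 kcal/mol from the computed -57.5 kcal/mol, inside the class's margin of 0.8 kcal/mol; of the two rules neither lands nearer.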